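The ring of atoms in which the bonds change is where this step starts, and the step as drawn is `C=C[N:2]=[N+:7]=[N-:8].N#CC[C:3]1=[CH:9]CCCC1>>C=C[N:2]1[N:7]=[N:8][C@@H:9]2CCCC[C@:3]12CC#N`. The step drawn here, read from left to right, is a 1,3-dipolar cycloaddition of an azide to an alkene.

Which atoms make up that ring? At the saddle point the reacting atoms form a ring of five atoms: N2, N7, N8, C9 and C3. N2, the azide nitrogen that carries the vinyl group, meets C3, the ring carbon that bears the cyanomethyl group. N8, the terminal nitrogen of the azide, meets C9, the other carbon of the ring double bond. Two bonds form, N2-C3 and N8-C9. C3-C9 drops to a single bond, and so does N2-N7.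

Where was this saddle point found? The saddle point and the minima on both sides were optimised at B3LYP-D3(BJ)/def2-SVP in gas phase. Two other levels, B3LYP-D3(BJ)/def2-TZVP and M06-2X/6-311+G(d,p), are single points on those structures.

What does each of these two levels do to the barrier, and what is the barrier at each level? Unless something else is named, an energy here is an electronic energy at B3LYP-D3(BJ)/def2-SVP in the gas phase and a barrier is counted from the separated molecules.

Take the basis set alone, with the functional kept. Going from B3LYP-D3(BJ)/def2-SVP to B3LYP-D3(BJ)/def2-TZVP//B3LYP-D3(BJ)/def2-SVP, in electronic energy in the gas phase, raises the barrier, counted from the separated molecules, by 4.2 kcal/mol.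

Now the level that changes functional and basis set at once. Going from B3LYP-D3(BJ)/def2-SVP to M06-2X/6-311+G(d,p)//B3LYP-D3(BJ)/def2-SVP, in electronic energy in the gas phase, raises the barrier, counted from the separated molecules, by 5.8 kcal/mol.

How high is the barrier at each level, counted on these structures? Keeping the structures of the saddle point and of the minima on both sides as B3LYP-D3(BJ)/def2-SVP gave them, the barrier in electronic energy above the separated molecules in the gas phase is 15.1 kcal/mol at B3LYP-D3(BJ)/def2-SVP, 19.3 kcal/mol at B3LYP-D3(BJ)/def2-TZVP and 20.9 kcal/mol at M06-2X/6-311+G(d,p).

And the energy between the two ends of the step? In the calculation, the optimised minima carry a -26.9 kcal/mol reaction energy between the separate, relaxed molecules of the two sides, in electronic energy at B3LYP-D3(BJ)/def2-SVP in the gas phase. The first single point brings a -20.2 kcal/mol reaction energy between the separate, relaxed molecules of the two sides, in electronic energy at B3LYP-D3(BJ)/def2-TZVP//B3LYP-D3(BJ)/def2-SVP in the gas phase. The second single point brings a -31.1 kcal/mol reaction energy between the separate, relaxed molecules of the two sides, in electronic energy at M06-2X/6-311+G(d,p)//B3LYP-D3(BJ)/def2-SVP in the gas phase.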